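The bonds to be made and broken are named by the atom labels of the reaction as drawn: `C[C:4]#[N+:2][C-:3](CC#N)[CH:5]=[CH2:1]>>C[C:4]1=[N:2][C:3](CC#N)=[CH:5][CH2:1]1`. The step drawn here, read from left to right, is a 1,5-electrocyclisation of a C-vinyl nitrile ylide. The reactant, `[CH2:1]=[CH:5][C-:3](CC#N)[N+:2]#[C:4]C`, is an open-chain molecule, and the product, `C[C:4]1=[N:2][C:3](CC#N)=[CH:5][CH2:1]1`, is a neutral molecule with a five-membered ring holding one nitrogen atom. C4-C1 is the new bond: it joins C4, a carbon of the triple bond, to C1, the methylene end of the vinyl group, and it closes the ring. No pair of bonded atoms comes apart. C4-N2, a triple bond in the reactant, is a double bond in the product. C5-C1 drops to a single bond, and C3-C5 rises to a double bond. The reactant bears a formal positive charge on N2 and a formal negative charge on C3; the product bears neither. At the new bond, C4 carries a methyl group and C1 two hydrogen atoms. C3 carries a cyanomethyl group, and C5 one hydrogen atom. Throughout this class one molecule becomes another; a single level serves throughout, B3LYP-D3(BJ)/def2-SVP in the gas phase, for geometries and harmonic frequencies too; each reaction energy is the difference between the reactant and the product, each at its lowest located minimum: what the product side has, less what the reactant side has; 298.15 K, every species an ideal gas at 1 atm. In electronic energy the reaction energy is -43.8 kcal/mol, in free energy -40.5 kcal/mol: this step's correction comes to +3.3 kcal/mol. This correction is made of +0.8 kcal/mol in zero-point energy and thermal enthalpy and +2.5 kcal/mol in the entropy term. Whatever the class, over 14,077 computed steps in which one molecule becomes another, the largest with 26 non-hydrogen atoms, the median of the corrections is 0.0 kcal/mol and four in five fall between -1.7 kcal/mol and +2.8 kcal/mol; for a step whose class is not counted, that gives: the electronic reaction energy as it stands, margin 2.8 kcal/mol. In this one class 99 steps are counted: median correction +3.4 kcal/mol, four fifths of them between +2.6 kcal/mol and +4.0 kcal/mol; this step's own correction lies inside that range. The reaction energy in free energy of a further step of this class is estimated by its electronic reaction energy plus 3.4 kcal/mol, the margin being 0.8 kcal/mol, that range's farthest reach from its median; it is the correction's spread that the margin measures: how accurate the reaction energy is at this level is another matter. Worked on this step, the rule by the count of molecules keeps -43.8 kcal/mol; computed: -40.5 kcal/mol; 3.3 kcal/mol apart, outside the count's margin of 2.8 kcal/mol. With the class known, -43.8 kcal/mol plus 3.4 kcal/mol comes to -40.4 kcal/mol, which leaves 0.1 kcal/mol to the computed -40.5 kcal/mol, inside the class's margin of 0.8 kcal/mol; the nearer estimate is the class's. With the geometries unchanged, a better level, ωB97M-V/def2-TZVP, gives this step an electronic reaction energy of -53.9 kcal/mol.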